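`C1c2sc(N[C:7](=[S:8])[N:1]3[CH2:3][CH2:4][N:6](C(C)=O)[CH2:5][CH2:2]3)c(C(OC(C)C)=O)c2CC1`

Rings first: a piperazine carries an acetyl group on N6 and a thiocarbonyl carbon, C7, on N1. From C7 an amino link runs to a thiophene, which is fused to a carbocycle and bears an isopropyl ester on the carbon next to that link. Here is the drawing:

`C1c2sc(N[C:7](=[S:8])[N:1]3[CH2:3][CH2:4][N:6](C(C)=O)[CH2:5][CH2:2]3)c(C(OC(C)C)=O)c2CC1`

The moving part is C4-C3-N1-C2-C5-N6, the whole piperazine ring. The step is a piperazine ring leaving its chair. Before any numbers, the setup. A neural network potential named OrbMol v2 supplied the structures and energies.

The forecaster began with N1 and N6, each with its lone pair delocalised into the neighbouring pi system, and judged both centres almost planar, with no axial or equatorial substituent to flip. That removed part of the torsional cost of a saturated carbocycle, and the forecaster placed the barrier a little under the usual carbocycle figure. Against this, the substituents held in the mean ring plane pressed on the adjacent methylene hydrogens, the sulfur on C7 against C2 or C3, and the acetyl oxygen or methyl against C4 or C5. Leaving the chair seemed to change those contacts only modestly, and the twist form perhaps relieved some of them. The transition region still had to eclipse the C2-C5 and C3-C4 bonds, and the forecaster took those ethane-like fragments as the main source of the barrier. The distant thiophene ester, held by an internal hydrogen bond from the thiourea nitrogen to the ester carbonyl, was treated as a spectator. The twist-boat was put a little under its carbocycle value above the chair.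

Now the calculation. The potential mimics ωB97M-V in def2-TZVPD. The two minima are a chair and a twist-boat. In the chair the sum of the three bond angles at N1 is about 355°, at the top of the barrier 349°, in the twist-boat about 350°. At the top of the barrier the departure from flat about N1-C7 comes to about 0°. The scale is gas-phase electronic energy, from the starting form. The path crosses a saddle point 7.0 kcal/mol above the start. One starting conformer underlies the barrier. The end lies 4.9 kcal/mol above the start. That leaves a return barrier of 2.1 kcal/mol.

Back to the forecast. The guess for the barrier, 9.5 kcal/mol, lay 2.5 kcal/mol too high. The forecast of 4.5 kcal/mol for end minus start lay 0.4 kcal/mol too low. This is the first leg of a ring inversion; the way on to the other chair was not computed.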